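The question is which bonds change in this step and what barrier the step has. The reaction as drawn is `C[c:6]1[cH:3][cH:4][nH][c:2]1O>>C[C:6]1=[CH:3][CH:4]2N[C:2]12O`. The reactant `C[c:6]1[cH:3][cH:4][nH][c:2]1O` is a five-membered aromatic ring of four carbons and one nitrogen, and the nitrogen bears a hydrogen. A hydroxyl group sits on C2 and a methyl group on the neighbouring C6, while C3 and C4 bear one hydrogen each. C2 and C4 are the two ring carbons bonded to the nitrogen, and in the reactant they share no bond. A carbon-carbon bond forms, an aromatic carbon-carbon bond becomes a double bond, two aromatic carbon-carbon bonds become single bonds and two aromatic carbon-nitrogen bonds become single bonds: this pattern the step shares with the other members of its class, steps that start from one molecule, all from two public data sets, all recomputed at one level. The sorting looks at the changing bonds and at which of them share an atom, at nothing beyond in the molecule; the members hold up to 9 non-hydrogen atoms. The new bond runs across the ring: C2-C4 forms. C2-C6 drops to a single bond, and C4-C3 drops to a single bond. C6-C3 rises to a double bond. The product `C[C:6]1=[CH:3][CH:4]2N[C:2]12O` is a bicycle in which the new bond is shared by a three-membered ring, made of C2, C4 and the nitrogen, and a four-membered carbon ring. C2 now bears the hydroxyl group on a saturated carbon, and C4 is saturated with its one hydrogen. The new double bond has the methyl group at C6 and a hydrogen at C3. Measured from the minimum at the reactant end of the path, the two barriers share one level, B3LYP-D3(BJ)/def2-SVP in the gas phase, which also gave geometries and harmonic frequencies; in this class one molecule passes through the saddle point. At absolute zero the vibrations still hold energy, the zero-point energy; its change up to the saddle point corrects the electronic barrier. A correction of -2.5 kcal/mol leads from this step's barrier of 99.4 kcal/mol in electronic energy to 96.9 kcal/mol with zero-point energy. Counted over 58 of the class's steps, the correction has a median of -2.4 kcal/mol; the middle four fifths reach from -2.9 kcal/mol to -1.6 kcal/mol; the step told here lies inside that range. To estimate a further step of this class, take 2.4 kcal/mol off its electronic barrier and expect to be within 0.8 kcal/mol, as for at least four in five counted steps. Applied here the rule yields 97.0 kcal/mol, the calculation 96.9 kcal/mol; that leaves 0.1 kcal/mol, which is inside the margin.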